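`O=c1o[cH:9][cH:8][cH:5][cH:6]1.Br[CH:7]=[CH2:1]>>O=C1O[C@@H:9]2[CH:8]=[CH:5][C@H:6]1[C@@H:7](Br)[CH2:1]2`

`O=c1o[cH:9][cH:8][cH:5][cH:6]1.Cc1ccc([CH:7]=[CH2:1])cc1>>Cc1ccc([C@H:7]2[C@@H:6]3C(=O)O[C@@H:9]([CH:8]=[CH:5]3)[CH2:1]2)cc1`

The pair shown is made of two reactions of a single class: from left to right as drawn, a Diels-Alder reaction of a 2-pyrone with an alkene each time.

The single change between the two structures is the group on C7: a bromine atom in the bromo member, a 4-methylphenyl ring in the 4-methylphenyl member. On the left-hand side of each reaction stand two separate molecules. One is the pyrone, whose ring holds an oxygen, a carbonyl carbon and the carbons C6, C5, C8 and C9, with double bonds at C6-C5 and C8-C9. C6 is the carbon next to the carbonyl carbon, and C9 is the carbon next to the ring oxygen. The other molecule is an alkene with a double bond at C7-C1, where C1 is a methylene end and C7 carries the varied group. On the right-hand side stands one bridged bicyclic molecule. Two bonds form, C6-C7 and C9-C1. C7-C1 drops to a single bond. C6-C5 drops to a single bond, C8-C9 drops to a single bond, and C5-C8 rises to a double bond. The varied group stands directly on C7 on both sides, which places it on an atom whose bonds change. On the right-hand side, C7 is a ring carbon bonded to C6 and C1. The bromo member has the bromine itself on C7. The 4-methylphenyl member has a ring carbon on C7, and its methyl group stands at the ring position opposite that attachment.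

Lower means more negative or less positive, and a lower member is named only where the two differ by more than 1.0 kcal/mol; right-hand side less left-hand side, taken between the separate, relaxed molecules of the two sides: that is either member's reaction energy; neither the level nor the medium changes: each number is a reaction energy at B3LYP-D3(BJ)/def2-SVP in the gas phase; the structures of reactants and products were optimised once, at B3LYP-D3(BJ)/def2-SVP, and their harmonic frequencies come from that level too; the conditions behind a free energy are an ideal gas at 1 atm for each molecule, and 298.15 K; both reactions join two molecules into one; the entropy lost with the free motion of two molecules enters only the free energy, with a plus sign.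

The bromo member has a reaction energy of -27.5 kcal/mol in electronic energy, the 4-methylphenyl member one of -23.3 kcal/mol; the bromo member's reaction energy is the lower of the two, by 4.2 kcal/mol.

The bromo member's reaction energy in free energy amounts to -9.1 kcal/mol, the 4-methylphenyl member's to -4.6 kcal/mol; the difference comes to 4.5 kcal/mol, and the lower value belongs to the bromo member.

On paper, the 4-methylphenyl member's reaction forwards and the bromo member's backwards add up to an exchange, whose energy is the 4-methylphenyl member's reaction energy less the bromo member's.

The step from electronic energy to free energy changes the reaction energy of the bromo member by +18.4 kcal/mol and that of the 4-methylphenyl member by +18.7 kcal/mol; the difference was +4.2 kcal/mol and becomes +4.5 kcal/mol: a change of 0.3 kcal/mol.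

In this class, where 178 pairs of 125 reactions are counted, a pair's difference changes by a median of 0.3 kcal/mol, against 18.7 kcal/mol for a reaction energy alone, both as sizes; in eight pairs out of ten the change is 0.7 kcal/mol or less; for the 124 pairs that can be ranked in electronic energy, the ranking in free energy is the same in 109, reversed in none and too close to call in 15; this pair was itself counted.

Given a further pair from this class, carry the difference in electronic energy over unchanged; eight times out of ten the difference in free energy lies within 0.7 kcal/mol of that; the lower member stays the lower in 109 of 124 pairs that can be ranked; the 0.3 kcal/mol of a difference compares with 18.7 kcal/mol for a reaction energy on its own: at least double; what is measured is the change of the kind of energy, not the error of the harmonic treatment.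

In this pair the difference changes by 0.3 kcal/mol, within the rule's 0.7 kcal/mol; the ranking is the same both times: the bromo member lies lower in electronic energy and in free energy.

How often such an estimate holds was counted on some computed cases of the class; for further cases it may hold less often.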